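Bonds to keep straight in `C[CH2:3][NH:5]/[N:6]=[N:2]/N>>C[CH2:3][N:6]([N:2]=[NH2+])[NH-:5]`: C3-N6 forms, C3-N5 breaks, and N6-N2 drops to a single bond. The ethyl group is bonded through C3 to N5 on the reactant side and to N6 on the product side. N5 and N6 are neighbours in both structures. The reactant is drawn with no charges. The product as drawn carries two formal charges: a minus on N5 and a plus on the terminal nitrogen, which is double-bonded to N2. At the saddle point three of the four labelled atoms form a ring, and a bond that changes lies outside it.

Geometries come from one level only: the saddle point and the minima on both sides were optimised at B3LYP-D3(BJ)/def2-SVP, and the other levels are single points on those structures. How high is this saddle point above the reactant end of the path? How far does that number differ from one level to the next? And what separates the two ends of the step?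

What follows is electronic energy at B3LYP-D3(BJ)/def2-SVP in the gas phase wherever nothing else is named, with each barrier counted from the minimum at the reactant end of the path. The calculation gives a barrier in electronic energy above the minimum at the reactant end of the path at B3LYP-D3(BJ)/def2-SVP in the gas phase that comes to 79.9 kcal/mol. The first single point yields a barrier in electronic energy above the minimum at the reactant end of the path at M06-2X/def2-TZVP//B3LYP-D3(BJ)/def2-SVP in the gas phase that comes to 81.5 kcal/mol. The second single point yields a barrier in electronic energy above the minimum at the reactant end of the path at ωB97M-V/def2-TZVP//B3LYP-D3(BJ)/def2-SVP in the gas phase that comes to 80.3 kcal/mol.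

Now the reaction energies. The level of the optimisation gives a reaction energy of 22.3 kcal/mol in electronic energy between the minima at the two ends of the path at B3LYP-D3(BJ)/def2-SVP in the gas phase. From the first single point comes a reaction energy of 22.6 kcal/mol in electronic energy between the minima at the two ends of the path at M06-2X/def2-TZVP//B3LYP-D3(BJ)/def2-SVP in the gas phase. From the second comes a reaction energy of 22.9 kcal/mol in electronic energy between the minima at the two ends of the path at ωB97M-V/def2-TZVP//B3LYP-D3(BJ)/def2-SVP in the gas phase.

Now the differences in the barrier against the level of the optimisation, taking the levels in the same order. Going from B3LYP-D3(BJ)/def2-SVP to M06-2X/def2-TZVP//B3LYP-D3(BJ)/def2-SVP, in electronic energy in the gas phase, raises the barrier, counted from the minimum at the reactant end of the path, by 1.5 kcal/mol. For the second single point, going from B3LYP-D3(BJ)/def2-SVP to ωB97M-V/def2-TZVP//B3LYP-D3(BJ)/def2-SVP, in electronic energy in the gas phase, moves the barrier, counted from the minimum at the reactant end of the path, by 0.3 kcal/mol, which counts as about the same.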